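Which bonds have to be made and broken in `C[N-:6][N+:1]#[C:4]C(F)(F)F.C[C:3](c1ncco1)=[O:5]>>C[N:6]1[N:1]=[C:4](C(F)(F)F)[O:5][C@@:3]1(C)c1ncco1`?

As drawn, from left to right, this step is a 1,3-dipolar cycloaddition of a nitrile imine to a carbonyl group.

C4-O5 and N6-C3 have to be made, and no pair of atoms bonded on the reactant side is parted on the product side. Two molecules stand on the reactant side. One is the nitrile imine, a chain of N6, N1 and C4: N6 bears a methyl group and the formal negative charge, N1 bears the formal positive charge and is triple-bonded to C4, and C4 bears a trifluoromethyl group. The other is a ketone: C3 is its carbonyl carbon and O5 its oxygen, and C3 bears a methyl group and an oxazole ring, joined through the ring carbon that lies between the ring nitrogen and the ring oxygen. The product side holds one molecule, in which N6, N1, C4, O5 and C3 make up a five-membered ring. The new bond C4-O5 joins the carbonyl oxygen to the carbon bearing the trifluoromethyl group, and the new bond N6-C3 joins the methylated nitrogen to the carbonyl carbon. O5-C3 drops to a single bond. C4-N1, drawn triple in the nitrile imine, is drawn double in the product. The formal charges on N6 and N1 are gone in the product, which is drawn neutral. C3 carries four different substituents in the product, and it is drawn with one configuration at that centre.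

Both reaction energies are differences between the separate, relaxed molecules of the two sides, product side less reactant side; the class is one in which two molecules become one; the level is B3LYP-D3(BJ)/def2-SVP in the gas phase, for geometries and harmonic frequencies too. The electronic reaction energy of this step, -49.3 kcal/mol, becomes -45.3 kcal/mol with zero-point energy: the correction amounts to +4.0 kcal/mol. Every vibration keeps some energy even at absolute zero, its zero-point energy; two molecules end as one, so free motion has turned into further vibrations, and the product side holds more zero-point energy. Leaving the class aside and counting all 22,029 computed steps in which two molecules become one, none larger than 28 non-hydrogen atoms, the median correction is +4.5 kcal/mol, four in five from +3.4 kcal/mol to +5.6 kcal/mol; without a class to go by, the estimate is the electronic reaction energy plus 4.5 kcal/mol, give or take 1.1 kcal/mol. That count is mostly of cycloadditions, though, and a whole class of any kind can lie outside its margin. The 67 steps counted for this class have their median correction at +5.2 kcal/mol, and four in five of the corrections lie between +4.2 kcal/mol and +6.3 kcal/mol; the step told here stands under that range. The class's rule gives a further step's reaction energy with zero-point energy as its electronic reaction energy plus 5.2 kcal/mol, give or take 1.1 kcal/mol, as far as that range reaches from the median; the margins told here describe the correction's spread, not the reaction energy's accuracy. Worked on this step, the rule by the count of molecules gives -44.8 kcal/mol; computed: -45.3 kcal/mol; 0.5 kcal/mol apart, inside the count's margin of 1.1 kcal/mol. By the class's median, -49.3 kcal/mol plus 5.2 kcal/mol, the estimate for this step is -44.1 kcal/mol: a gap of 1.2 kcal/mol to the computed -45.3 kcal/mol, outside the class's margin of 1.1 kcal/mol; on this step the rule by the count of molecules is the closer of the two.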